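Here is today's reaction; keep your eye on the labels: `[C:9]([C@@H](c1ccccc1[N+](=O)[O-])OC(C)=O)(C(=O)c1c(OC)cc(cc1)OC)=[CH2:2].C1CCC[CH:8]C1>>O(C(=O)C)[C@H](c1ccccc1[N+](=O)[O-])[C:9](C(c1ccc(OC)cc1OC)=O)[CH2:2][CH:8]1CCCCC1`. What sits on the reacting atoms? C2 is a methylene carbon, carrying two hydrogens and its double bond to C9. C9 in the substrate carries two carbon groups. One is a ketone carbonyl, whose aryl ring bears two methoxy groups. The other is a stereogenic carbon bearing an acetoxy group and a benzene ring with a nitro group. And C8? It is the ring carbon of the cyclohexyl radical, with one hydrogen and two ring neighbours.

As drawn, the step is an attack of a carbon radical on the methylene carbon of an alkene that bears a carbonyl group.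

So which bonds change? One bond forms, C2-C8. C2-C9 becomes a single bond. Nothing breaks as drawn. In the product, C9 is the carbon that carries the unpaired electron, right beside the carbonyl group.

Now you have two questions about geometry. How long is the forming bond at the saddle point, and how long is the alkene bond in that same structure? The optimised transition state has C2-C8 at 2.57 Å in the transition structure, alongside C2-C9 measuring 1.34 Å in the transition state. What do you see in the structures on either side of it? There you find a C2-C9 length of 1.32 Å at the reactant end of the path, C2-C9 measuring 1.49 Å at the path's end and C2-C8 measuring 1.54 Å at the path's end.

How high does the barrier lie, and where does the step finish? For the energies, note that gas-phase electronic energy is meant, measured from the partners' complex. OrbMol v2 (a neural network potential) yielded both energies and geometries. The calculation gives a barrier of 2.5 kcal/mol. For the whole step, you get a reaction energy of -34.5 kcal/mol between the two end minima. A single arrangement and conformer of the partners was followed, and a lower one may exist. The potential imitates ωB97M-V with def2-TZVPD.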